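Start with the groups around the reacting atoms in `C/[CH:9]=[CH:8]/[CH2:5][SiH2:6]c1ccc([N+](=O)[O-])cc1>>C[C@H:9]([CH:8]=[CH2:5])[SiH2:6]c1ccc([N+](=O)[O-])cc1`. What does Si6 carry? Two hydrogens and a benzene ring, and that ring bears a nitro group at the position opposite silicon; the fourth bond of Si6 goes to C5. The step drawn here, read from left to right, is a 1,3-silyl shift of an allylsilane.

Now go along the chain, one atom at a time. C5 is a methylene carbon with two hydrogens, and it stands between Si6 and C8. C8 bears one hydrogen and is joined to C9 by the double bond. And C9? It bears one hydrogen and a methyl group, and that methyl group is the sole carbon substituent on the chain beyond the three reacting carbons. The double bond is drawn trans, with C5 and the methyl group on opposite sides. In the nitro group, as drawn, nitrogen carries a positive formal charge and one oxygen a negative one, and the molecule as a whole is neutral.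

Which bonds change? Four, all among Si6, C5, C8 and C9. Si6-C9 forms and Si6-C5 breaks. C5-C8 rises to a double bond, and C8-C9 drops to a single bond. Does any hydrogen change its place? None does, and the bond from silicon to the benzene ring stays as drawn.

What is new in the product? Silicon is now bonded to C9, which bears the methyl group, one hydrogen and C8, so C9 is a stereocentre. C5 has become the methylene end of a terminal double bond.

Barriers from the reactant at its lowest located minimum, in electronic energy, in the gas phase, on geometries optimised at B3LYP-D3(BJ)/def2-SVP. The barrier of this step: 44.7 kcal/mol at M06-2X/def2-TZVP; 46.0 kcal/mol at ωB97M-V/def2-TZVP; the move, +1.3 kcal/mol. Eight of ten of the 138 steps of its class computed alike show a move between +1.1 kcal/mol and +2.0 kcal/mol, with a median of +1.5 kcal/mol: this step lies inside that span. A next step of this class computed alike: its barrier at M06-2X/def2-TZVP plus the class's median, give or take 0.5 kcal/mol, is what to expect at ωB97M-V/def2-TZVP: it held in eight of ten or more of these steps. On this step itself 44.7 kcal/mol with the median added gives 46.2 kcal/mol, 0.2 kcal/mol from the 46.0 kcal/mol at ωB97M-V/def2-TZVP: within that allowance; with nothing added the two barriers lie 1.3 kcal/mol apart; this step is itself among the 138 steps counted.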